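The ring to look at is the one the reacting atoms form at the saddle point, six atoms in all, in the step `C[C:2](C)(/[CH:1]=[CH:5]/c1ncco1)[O:8][C:9]#[N:7]>>C[C:2](C)=[CH:1][C@H:5](c1ncco1)[N:7]=[C:9]=[O:8]`. Which atoms belong to it? In the reactant, C2 carries the two methyl groups and O8, C1 and C5 are the alkene carbons, and C5 also carries the five-membered ring with its nitrogen and oxygen. O8 is joined to C9, and C9 to N7 by a triple bond. So the chain runs C5, C1, C2, O8, C9, N7, and a new bond between its two ends closes the ring. What must change? N7-C5 forms and O8-C2 breaks. C2-C1 rises to a double bond and C1-C5 drops to a single bond. C9-O8 rises to a double bond, and N7-C9, drawn triple on the left, is drawn double on the right. As drawn, from left to right, this step is a [3,3]-sigmatropic rearrangement of an allylic cyanate or thiocyanate to an isocyanate or isothiocyanate.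

That much the drawing tells. Open are three questions: how high is the barrier, what is the energy of the whole step, and how far does each number depend on the level of theory? A sceptic asks next where the structures come from. The saddle point and the minima on both sides were optimised at B3LYP-D3(BJ)/def2-SVP in gas phase, and every other level here is a single point on those geometries.

Unless something else is named, an energy here is an electronic energy at B3LYP-D3(BJ)/def2-SVP in the gas phase and a barrier is counted from the reactant at its lowest located minimum. How high is the barrier at the geometry's own level? The calculation finds a 9.8 kcal/mol barrier in electronic energy above the reactant at its lowest located minimum at B3LYP-D3(BJ)/def2-SVP in the gas phase. For the whole step the result is a reaction energy of -21.8 kcal/mol in electronic energy between the reactant and the product, each at its lowest located minimum at B3LYP-D3(BJ)/def2-SVP in the gas phase.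

What does a change of basis set alone do? Single points at B3LYP-D3(BJ)/6-31G(d) give a 9.1 kcal/mol barrier in electronic energy above the reactant at its lowest located minimum at B3LYP-D3(BJ)/6-31G(d)//B3LYP-D3(BJ)/def2-SVP in the gas phase. The same level has a reaction energy of -19.2 kcal/mol in electronic energy between the reactant and the product, each at its lowest located minimum at B3LYP-D3(BJ)/6-31G(d)//B3LYP-D3(BJ)/def2-SVP in the gas phase. Set against B3LYP-D3(BJ)/def2-SVP, B3LYP-D3(BJ)/6-31G(d)//B3LYP-D3(BJ)/def2-SVP moves the barrier, counted from the reactant at its lowest located minimum, by 0.7 kcal/mol: the two values count as about the same; both barriers are in electronic energy in the gas phase.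

Now another functional and another basis set at once. PBE0-D3(BJ)/def2-TZVP brings an 11.9 kcal/mol barrier in electronic energy above the reactant at its lowest located minimum at PBE0-D3(BJ)/def2-TZVP//B3LYP-D3(BJ)/def2-SVP in the gas phase. For the whole step it has a reaction energy of -22.1 kcal/mol in electronic energy between the reactant and the product, each at its lowest located minimum at PBE0-D3(BJ)/def2-TZVP//B3LYP-D3(BJ)/def2-SVP in the gas phase. How far does that barrier stand from the one at the geometry's own level? Set against B3LYP-D3(BJ)/def2-SVP, PBE0-D3(BJ)/def2-TZVP//B3LYP-D3(BJ)/def2-SVP raises the barrier, counted from the reactant at its lowest located minimum, by 2.1 kcal/mol; both barriers are in electronic energy in the gas phase.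

Last, ωB97X-D/6-311+G(d,p) returns a 15.2 kcal/mol barrier in electronic energy above the reactant at its lowest located minimum at ωB97X-D/6-311+G(d,p)//B3LYP-D3(BJ)/def2-SVP in the gas phase. Its figure for the whole step is a reaction energy of -21.5 kcal/mol in electronic energy between the reactant and the product, each at its lowest located minimum at ωB97X-D/6-311+G(d,p)//B3LYP-D3(BJ)/def2-SVP in the gas phase. And the distance from the geometry's own level? Set against B3LYP-D3(BJ)/def2-SVP, ωB97X-D/6-311+G(d,p)//B3LYP-D3(BJ)/def2-SVP raises the barrier, counted from the reactant at its lowest located minimum, by 5.4 kcal/mol; both barriers are in electronic energy in the gas phase.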